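`CC(=O)N(C)[CH2:9][CH2:7][N+:4](C)(C)[O-:2]`

H9-O2 has to form, H9-C9 has to break, C7-N4 has to break, and C9-C7 rises to a double bond. All of that belongs to one step. The starting material is `CC(=O)N(C)[CH2:9][CH2:7][N+:4](C)(C)[O-:2]`: an amide nitrogen carrying a methyl group, an acetyl group and a two-carbon chain. C9 is the chain carbon on the amide nitrogen, and C7 is the chain carbon on N4. N4 also carries two methyl groups and O2, with a positive formal charge on N4 and a negative one on O2. Moving H9 onto O2 and cutting C7-N4 leaves two neutral molecules, the alkene `C=CN(C)C(C)=O` and `CN(C)O`.

The saddle point and the minima on both sides were optimised at B3LYP-D3(BJ)/def2-SVP in the gas phase. Every other level here is a single point on those geometries. As someone who has to decide whether to trust a barrier, I have three questions. How high is the barrier at the geometry's own level? What do the other levels give for the same structures? And how do the two sides of the reaction stand against each other?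

What follows is electronic energy at B3LYP-D3(BJ)/def2-SVP in the gas phase wherever nothing else is named, with each barrier counted from the reactant at its lowest located minimum. The step carries a 22.4 kcal/mol barrier in electronic energy above the reactant at its lowest located minimum at B3LYP-D3(BJ)/def2-SVP in the gas phase. The next level keeps the basis set and swaps the functional. Its single point gives a 22.6 kcal/mol barrier in electronic energy above the reactant at its lowest located minimum at PBE0-D3(BJ)/def2-SVP//B3LYP-D3(BJ)/def2-SVP in the gas phase. A third functional then enters, on two basis sets in turn. With the first of them, the calculation has a 30.4 kcal/mol barrier in electronic energy above the reactant at its lowest located minimum at M06-2X/6-31G(d)//B3LYP-D3(BJ)/def2-SVP in the gas phase. With the second, it has a 30.9 kcal/mol barrier in electronic energy above the reactant at its lowest located minimum at M06-2X/def2-TZVP//B3LYP-D3(BJ)/def2-SVP in the gas phase.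

Now the two sides of the reaction, taken in the same order of levels. The geometry's own level gives a reaction energy in electronic energy between the separate, relaxed molecules of the two sides at B3LYP-D3(BJ)/def2-SVP in the gas phase that comes to 5.0 kcal/mol. The level with the swapped functional gives a reaction energy in electronic energy between the separate, relaxed molecules of the two sides at PBE0-D3(BJ)/def2-SVP//B3LYP-D3(BJ)/def2-SVP in the gas phase that comes to 8.2 kcal/mol. The third functional gives a reaction energy in electronic energy between the separate, relaxed molecules of the two sides at M06-2X/6-31G(d)//B3LYP-D3(BJ)/def2-SVP in the gas phase that comes to 10.2 kcal/mol on its first basis set. On its second, the calculation has a reaction energy in electronic energy between the separate, relaxed molecules of the two sides at M06-2X/def2-TZVP//B3LYP-D3(BJ)/def2-SVP in the gas phase that comes to 5.3 kcal/mol.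

That leaves the barrier at each single point, set against the geometry's own level, in the same order again. For the level that shares the basis set, in electronic energy in the gas phase, the change from B3LYP-D3(BJ)/def2-SVP to PBE0-D3(BJ)/def2-SVP//B3LYP-D3(BJ)/def2-SVP moves the barrier, counted from the reactant at its lowest located minimum, by 0.2 kcal/mol, which counts as about the same. For the third functional on its first basis set, in electronic energy in the gas phase, the change from B3LYP-D3(BJ)/def2-SVP to M06-2X/6-31G(d)//B3LYP-D3(BJ)/def2-SVP raises the barrier, counted from the reactant at its lowest located minimum, by 8.0 kcal/mol. On its second basis set, in electronic energy in the gas phase, the change from B3LYP-D3(BJ)/def2-SVP to M06-2X/def2-TZVP//B3LYP-D3(BJ)/def2-SVP raises the barrier, counted from the reactant at its lowest located minimum, by 8.5 kcal/mol.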